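Two bonds have to break in `CO[C:5]1=[C:1](F)[CH2:8][O:7][C:9](=O)[CH2:3]1>>CO[C:5]([C:1](F)=[CH2:8])=[CH2:3].O=[C:9]=[O:7]`: C3-C9 and C8-O7. Nothing forms between atoms that start unbonded, so the rest of the work is changes of order. C3-C5 rises to a double bond, C1-C8 rises to a double bond, O7-C9 rises to a double bond, and C5-C1 drops to a single bond. Reading round the drawn ring from C5 gives C5, C1, C8, O7, C9, C3 and back to C5, so the ring has six atoms. The methoxy group stands on C5, the fluorine on C1, and C9 carries the carbonyl oxygen. Cutting C3-C9 and C8-O7 takes C9 and O7 out of the ring as carbon dioxide. The chain C3, C5, C1, C8 stays behind as the diene.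

As drawn, from left to right, this step is a retro-hetero-Diels-Alder loss of carbon dioxide from a 3,6-dihydro-2-pyranone to a diene.

How high does the saddle point for this change lie? And how many numbers can honestly be called its barrier once the kind of energy, the level and the medium are varied?

To put a number on it: what follows is electronic energy at ωB97M-V/def2-TZVP on geometries from B3LYP-D3(BJ)/def2-SVP in the gas phase wherever nothing else is named, with each barrier counted from the reactant at its lowest located minimum. On that footing the step costs a 36.9 kcal/mol barrier in electronic energy above the reactant at its lowest located minimum at ωB97M-V/def2-TZVP//B3LYP-D3(BJ)/def2-SVP in the gas phase.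

Now keep the saddle point and change the kind of energy. Zero-point energy is the vibrational energy a molecule keeps even in its lowest state. With that term in, the step shows a 35.0 kcal/mol barrier in electronic energy with zero-point energy above the reactant at its lowest located minimum at ωB97M-V/def2-TZVP//B3LYP-D3(BJ)/def2-SVP in the gas phase. Next comes a 34.8 kcal/mol barrier in enthalpy above the reactant at its lowest located minimum at ωB97M-V/def2-TZVP//B3LYP-D3(BJ)/def2-SVP in the gas phase. After that stands a 35.7 kcal/mol barrier in free energy (harmonic, 1 atm) above the reactant at its lowest located minimum at ωB97M-V/def2-TZVP//B3LYP-D3(BJ)/def2-SVP in the gas phase. Swapping the treatment of the low modes brings a 35.3 kcal/mol barrier in free energy (low modes after Grimme, 1 atm) above the reactant at its lowest located minimum at ωB97M-V/def2-TZVP//B3LYP-D3(BJ)/def2-SVP in the gas phase. The standard state is the last switch, with a 35.7 kcal/mol barrier in free energy (harmonic, 1 M) above the reactant at its lowest located minimum at ωB97M-V/def2-TZVP//B3LYP-D3(BJ)/def2-SVP in the gas phase and a 35.3 kcal/mol barrier in free energy (low modes after Grimme, 1 M) above the reactant at its lowest located minimum at ωB97M-V/def2-TZVP//B3LYP-D3(BJ)/def2-SVP in the gas phase.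

Second axis: hold the structures fixed and change the method. On the geometries optimised at B3LYP-D3(BJ)/def2-SVP, the saddle point's and those of the minima on both sides, the barrier in electronic energy above the reactant at its lowest located minimum in the gas phase comes to 33.3 kcal/mol at B3LYP-D3(BJ)/def2-SVP, 41.5 kcal/mol at M06-2X/6-31G(d), 39.2 kcal/mol at M06-2X/def2-TZVP, 34.3 kcal/mol at PBE0-D3(BJ)/def2-TZVP and 36.9 kcal/mol at ωB97M-V/def2-TZVP. Put as a shift, in electronic energy in the gas phase, the change from B3LYP-D3(BJ)/def2-SVP to M06-2X/6-31G(d)//B3LYP-D3(BJ)/def2-SVP raises the barrier, counted from the reactant at its lowest located minimum, by 8.2 kcal/mol. Likewise, in electronic energy in the gas phase, the change from B3LYP-D3(BJ)/def2-SVP to M06-2X/def2-TZVP//B3LYP-D3(BJ)/def2-SVP raises the barrier, counted from the reactant at its lowest located minimum, by 5.9 kcal/mol.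

Last axis, the medium. Two continuum models and two solvents are on hand. For one solvent, going from the gas phase to a conductor-like polarizable continuum model of acetonitrile at B3LYP-D3(BJ)/def2-SVP, in electronic energy, lowers the barrier, counted from the reactant at its lowest located minimum, by 5.8 kcal/mol, and going from the gas phase to the SMD (solvation model based on density) continuum model of acetonitrile at B3LYP-D3(BJ)/def2-SVP, in electronic energy, lowers the barrier, counted from the reactant at its lowest located minimum, by 4.7 kcal/mol. For the other solvent, going from the gas phase to a conductor-like polarizable continuum model of toluene at B3LYP-D3(BJ)/def2-SVP, in electronic energy, lowers the barrier, counted from the reactant at its lowest located minimum, by 3.1 kcal/mol, and going from the gas phase to the SMD (solvation model based on density) continuum model of toluene at B3LYP-D3(BJ)/def2-SVP, in electronic energy, lowers the barrier, counted from the reactant at its lowest located minimum, by 1.8 kcal/mol.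

Where does the step lead? The ring is gone, and the two products are `C=C(F)C(=C)OC` and `O=C=O`. The calculation has a reaction energy of -8.5 kcal/mol in electronic energy between the minima at the two ends of the path at B3LYP-D3(BJ)/def2-SVP in the gas phase, beside a reaction energy of -8.3 kcal/mol in electronic energy between the minima at the two ends of the path at ωB97M-V/def2-TZVP//B3LYP-D3(BJ)/def2-SVP in the gas phase.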